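`Cc1c[c:2]([CH3:3])[c:4](-[n:8]2[c:1]([CH3:7])cc(=O)c(-c3nnc(Nc4ccccc4F)o3)[n:9]2)[cH:6]c1`

The groups beside N8-C4 are where we begin, as you asked how much it costs to turn the rings about that bond. Here is the molecule: `Cc1c[c:2]([CH3:3])[c:4](-[n:8]2[c:1]([CH3:7])cc(=O)c(-c3nnc(Nc4ccccc4F)o3)[n:9]2)[cH:6]c1`. Of the four atoms beside the axis, C1 bears a methyl group, N9 is bare, C2 bears a methyl group and C6 bears a hydrogen. N8 sits in the pyridazinone ring, C4 sits in the benzene ring with a further methyl group opposite it, and N8-C4 is the single bond joining them. The step is a rotation about the bond between two aromatic rings, by way of the flat form. Going through the plane brings C1 past C6 and N9 past C2. Only this passage was computed, not the one that brings C1 past C2.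

Before any calculation, the forecaster reasoned from the drawing alone. The methyl groups on C1 and C2, it judged, should push the rings close to perpendicular, with little conjugation to oppose them, because the lone pair on N8 is already committed to its ring and carbonyl. Residual overlap and the uneven flanks should hold the twist a little short of perpendicular. It took this passage as the easier flat form, since the methyl groups lie on opposite sides and never meet. It saw the methyl on C1 pressing against H6 in a genuine clash, worsened by the short N8-C4 bond, while the methyl on C2 faces N9, whose lone pair takes up less room than a hydrogen and offers a mild attraction. Widened angles at N8 and C4, some bending out of plane and regained conjugation should each pay back part of the cost, and it therefore settled on a moderate barrier, somewhat below that of a biaryl with a pair of methyl to hydrogen contacts.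

Now for the calculation. Gas phase and electronic energy hold throughout, and the start of the turn is the zero; a free energy is named as such. The level is a learned one: OrbMol v2, a neural network potential that copies ωB97M-V/def2-TZVPD; only one starting conformer was followed. Here is the answer to your question: the turn costs a 17.3 kcal/mol barrier in electronic energy and carries a barrier of 19.6 kcal/mol in free energy (298 K, Grimme's low modes). Start and end differ by 0.5 kcal/mol in electronic energy and count as level. In free energy the end lies at 0.3 kcal/mol against the start.

Watch the ring planes first. The angle between the two ring planes moves from about 75° through 0° at the transition state to about 80°. The torsion angle C1-N8-C4-C2 measures 180° at the transition state. Then check the frame around the moving bond. N8-C4 goes from 1.44 Å in the form it leaves to 1.47 Å at the transition state and to 1.44 Å in the form it reaches. The angle N8-C4-C6 moves from 119° through 120° at the transition state to 119°. Next come the contacts. H7···H6 closes to 1.90 Å at the transition state. The nearest approach on the other side is N9···H3 at 2.44 Å.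

Finally, set the forecast beside these results. The forecast of 79° for the twist at the start was about 4° too wide. The forecast of 8.5 kcal/mol for the barrier was 8.8 kcal/mol too low.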